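The bonds to be made and broken stand in `CN(C)C(=O)[C@@:4]1([N+:3](=[O:7])[O-:9])CCCC[CH2:2]1>>CN(C)C(=O)[C:4]1=[CH:2]CCCC1.[N:3](=[O:7])[OH:9]`: H2-O9 forms, while H2-C2 and C4-N3 break. As drawn, from left to right, this step is a five-centre loss of nitrous acid from a nitroalkane. The reactant, `CN(C)C(=O)[C:4]1([N+:3](=[O:7])[O-:9])CCCC[CH2:2]1`, is a six-membered carbocycle in which C4 carries two substituents beyond its two ring bonds: the nitro group, attached through N3, and the dimethylamide group, attached through its carbonyl carbon. C4 bears no hydrogen. Its ring neighbour C2 is a methylene carbon, and H2 is one of its two hydrogens. The nitro group is drawn with a formal positive charge on N3, a double bond to O7 and a single bond to O9, which holds the formal negative charge. C2-C4 rises to a double bond. One product, `CN(C)C(=O)[C:4]1=[CH:2]CCCC1`, is a cyclohexene whose double bond joins C4, the carbon with the dimethylamide group, to C2, which has one hydrogen. The other product, `[O:7]=[N:3][OH:9]`, holds N3, O7 and O9 of the former nitro group, with the former H2 on O9. One level serves throughout, B3LYP-D3(BJ)/def2-SVP, and the energies are electronic; each barrier stands above the reactant at its lowest located minimum; nothing was optimised in a solvent model: the gas-phase geometries are kept, and the energy in such a model is computed on them as they are. From a conductor-like polarizable continuum model of acetonitrile to the SMD (solvation model based on density) continuum model of acetonitrile this step's barrier goes from 46.8 kcal/mol to 47.1 kcal/mol: the change of model shifts the barrier by +0.3 kcal/mol. Taking the 74 counted steps of the class together, the median of the shifts is +0.4 kcal/mol, and +0.1 kcal/mol to +0.7 kcal/mol is the span of eight in ten; this step, itself counted, lies within that span. Where a further step of this class comes in, to get the barrier in the SMD model of acetonitrile, add 0.4 kcal/mol to the one in the conductor-like model of acetonitrile; the margin on that is 0.3 kcal/mol, the span's greatest distance from the median; the margin takes up the spread of the shift: how near a continuum model comes to a real solvent is another matter; the margin of this class is larger than half of its median shift (0.3 kcal/mol against 0.4 kcal/mol): in eight of ten counted steps the barrier shifts the same way, by +0.1 kcal/mol at one end and +0.7 kcal/mol at the other. Taking this step as the case, 46.8 kcal/mol plus 0.4 kcal/mol is 47.2 kcal/mol, beside 47.1 kcal/mol computed in the SMD model of acetonitrile; the two lie 0.1 kcal/mol apart, inside the margin; with nothing added the gap would be 0.3 kcal/mol.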